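The question is how the step `[H]/N=[C:3](\[NH:2]O)[N:8](N)[CH:5]=C>>N=[C:3]=[N:8]N.C=[CH:5][NH:2]O` runs: which bonds change, how high the barrier lies, where the transition state comes and in what sequence the bonds move.

The groups can be read off the reactant `[H]/N=[C:3](\[NH:2]O)[N:8](N)[CH:5]=C`. C3 is a carbon with three nitrogens around it: an imino nitrogen through a double bond, and N2 and N8 through single bonds. N2 carries one hydrogen and a hydroxyl group. N8 carries an amino group and C5, and C5 is the inner carbon of a vinyl group, joined to its methylene end by a double bond. So C3 and C5 both sit on N8, while N2 sits on C3. The drawn reactant has no bond between N2 and C5: the two atoms stand at opposite ends of the chain N2, C3, N8, C5.

The products tell what has to happen. One is `N=[C:3]=[N:8]N`, in which C3 stands between the imino nitrogen and N8 with a double bond to each, and N8 still bears its amino group. The other is `C=[CH:5][NH:2]O`, in which the vinyl group sits on N2, and N2 keeps its hydroxyl group. N2-C5 forms, N8-C5 breaks and N2-C3 breaks, and N8-C3 rises to a double bond. The methylene end of the vinyl group stands on no list of changing bonds, and neither does the amino group on N8. The transition state holds a ring of four reacting atoms: N2, C3, N8 and C5.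

The forecaster reasoned that such a four-membered cyclic transition state would be electronically awkward. It argued that the cumulated unit at C3 would form in full only once all the bond changes had progressed. It concluded that these two features would set the height of the barrier. On the sequence, the forecaster reasoned that N2-C3 would loosen ahead of N2-C5. The forecaster pictured C3 taking on cumulated character, and it thought that N2 would be pushed out and would then swing toward C5. The forecaster judged that the transition state would be central, with the migration largely under way and the N8-C5 cleavage still to come. It expected the path to run in two stages through a single transition state, first the nitrogen transfer and then the expulsion of the fragment with the vinyl group.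

Now to the calculation. For all that comes, energies are given in electronic energy at B3LYP-D3(BJ)/def2-SVP in the gas phase, unless something else is named, and a barrier is counted from the minimum at the reactant end of the path. Bond orders are Wiberg bond orders in the IAO basis.

At each point of the path the things to read are the lengths and bond orders of N2-C5, N8-C5 and N2-C3. The point to take up on the climb sits in the middle of the stretch in which these bonds change. 50% into the stretch of the path in which the bonds change, the electronic energy at B3LYP-D3(BJ)/def2-SVP in the gas phase stands at 68.5 kcal/mol above the minimum at the reactant end of the path; N2-C5 is 1.76 Å long (bond order 0.47), N8-C5 is 1.65 Å long (0.75), N2-C3 is 1.47 Å long (0.88).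

The summit is the next thing to locate. Where does the transition state lie? The transition state comes at 56% of the stretch of the path in which the bonds change. The step has a 72.6 kcal/mol barrier in electronic energy above the minimum at the reactant end of the path at B3LYP-D3(BJ)/def2-SVP in the gas phase. Beside that value stands a 69.8 kcal/mol barrier in electronic energy above the minimum at the reactant end of the path at ωB97M-V/def2-TZVP//B3LYP-D3(BJ)/def2-SVP in the gas phase. The blind forecast of 42.0 kcal/mol for the barrier in electronic energy above the minimum at the reactant end of the path at B3LYP-D3(BJ)/def2-SVP in the gas phase came out 30.6 kcal/mol too low. On the place of the saddle point, the blind forecast that the transition state would be central holds: judged by how far the bond changes have come, the transition state is central.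

Do the bonds change together or one after the other? N2-C5 reaches half of its change at 52% of the stretch of the path in which the bonds change, N8-C5 reaches half of its change at 56% of that stretch, and N2-C3 reaches half of its change at 80% of that stretch. Along the path N2-C3 lags behind N8-C5. The blind forecast that N2-C3 would change before N2-C5 along the path does not hold: along the path N2-C3 lags behind N2-C5. The forecast that the path would run in two stages does not hold: the path runs in one stage.

And the saddle point itself, how do the bonds stand against each other there? At the transition state, N2-C5 is further along than N2-C3, and at the transition state, N8-C5 is further along than N2-C3. The forecast that the N8-C5 cleavage would still be to come does not hold: that bond is already about halfway through its change there.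

The place to look at next lies beyond the saddle point, at the close of the stretch, with the same three bonds in view. 100% into the stretch of the path in which the bonds change, the electronic energy at B3LYP-D3(BJ)/def2-SVP in the gas phase stands at 43.6 kcal/mol above the minimum at the reactant end of the path; N2-C5 is 1.40 Å long (bond order 1.08), N8-C5 is 2.71 Å long (0.01), N2-C3 is 2.21 Å long (0.12).

The point at 100% of that stretch is not the path's end: its energy stands 16.5 kcal/mol above the minimum at the product end of the path. The step comes with a 27.1 kcal/mol reaction energy in electronic energy between the minima at the two ends of the path at B3LYP-D3(BJ)/def2-SVP in the gas phase.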